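Trust nothing yet, and begin with what the drawing alone can vouch for. At the reactant end of the path every bond stands as drawn. One partner is `C[S-:9]`: a methyl group on S9, and S9 carries the negative charge. The other partner is `C[S:4](=O)(=O)[N:3]1C[CH2:5]1`. It holds a three-membered ring of one nitrogen and two carbons. N3 is the ring nitrogen, C5 is one of the two ring carbons, and the other ring carbon bears no label. Outside the ring, N3 is bonded to S4, and S4 carries two oxygens, each drawn double, and a methyl group. On the left side of the drawing, S9 and C5 stand in separate species.

The whole step is drawn as `C[S-:9].C[S:4](=O)(=O)[N:3]1C[CH2:5]1>>C[S:9][CH2:5]C[N-:3][S:4](C)(=O)=O`. The step drawn here, read from left to right, is a ring opening of an aziridine by an anionic nucleophile.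

Read the two sides atom by atom. S9-C5 forms. C5-N3 breaks. The ring is open on the right: a chain runs from S9 through C5 and the other carbon to N3, and the negative charge stands on N3, which is still bonded to S4. That much is bookkeeping, and bookkeeping gives neither an energy nor a distance. A sceptic wants the terms defined before accepting any number. Barriers are counted from the complex of the two partners; unless something else is named they are given in electronic energy, in a conductor-like polarizable continuum model of methanol, at B3LYP-D3(BJ)/ma-def2-SVP (with p functions on hydrogen); the geometries were optimised in that medium too. Charges are IAO charges and bond orders are Wiberg bond orders in the IAO basis.

Take S9-C5 and C5-N3 on the way up to the barrier: how long is each, what bond order has it, and how high is the energy there? 26% into the stretch of the path in which the bonds change, the electronic energy at B3LYP-D3(BJ)/ma-def2-SVP (with p functions on hydrogen) in a conductor-like polarizable continuum model of methanol stands at 11.8 kcal/mol above the complex of the two partners; S9-C5 is 2.72 Å long (bond order 0.18), C5-N3 is 1.74 Å long (0.68).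

Where, along the stretch in which S9-C5 and C5-N3 change, does the transition state lie? The transition state lies at 35% of the stretch of the path in which the bonds change. What does it cost to take C5 there? Reaching it takes a barrier of 12.7 kcal/mol in electronic energy above the complex of the two partners at B3LYP-D3(BJ)/ma-def2-SVP (with p functions on hydrogen) in a conductor-like polarizable continuum model of methanol. Beside it stands a barrier of 14.5 kcal/mol in electronic energy above the complex of the two partners at ωB97M-V/def2-TZVP//B3LYP-D3(BJ)/ma-def2-SVP (with p functions on hydrogen) in a conductor-like polarizable continuum model of methanol.

How much of the change at S9-C5 and C5-N3 is done at that saddle point? The two forming and breaking bonds have made 35% of their change in bond order at the transition state, on average: by that measure (under 40% early, over 60% late) it is early; where it lies on the way, in per cent of the stretch, is another measure. The path has a single stage.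

And beyond the transition state, what has become of S9-C5 and C5-N3? 72% into the stretch of the path in which the bonds change, the electronic energy at B3LYP-D3(BJ)/ma-def2-SVP (with p functions on hydrogen) in a conductor-like polarizable continuum model of methanol stands at 1.1 kcal/mol below the complex of the two partners; S9-C5 is 2.31 Å long (bond order 0.76), C5-N3 is 2.17 Å long (0.16). At 72% of that stretch the path is not yet at its end: the energy there lies 26.3 kcal/mol above the minimum at the product end of the path. The calculation gives a reaction energy of -27.4 kcal/mol in electronic energy between the minima at the two ends of the path at B3LYP-D3(BJ)/ma-def2-SVP (with p functions on hydrogen) in a conductor-like polarizable continuum model of methanol.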